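How high is the barrier when this azide adds across this alkene to give a ring, and how far does that figure differ from one calculation to another?

Start with the groups, reading them from the reaction as drawn: `CC(C)(C)[N:5]=[N+:6]=[N-:8].NC(=O)[CH:9]=[CH2:7]>>CC(C)(C)[N:5]1[N:6]=[N:8][CH2:7][C@@H:9]1C(N)=O`. On the azide, N5 carries the tert-butyl group, and from N5 the chain runs through N6 to the end nitrogen N8. N6 bears the formal positive charge and N8 the formal negative one. On the alkene, C9 carries the primary amide group and one hydrogen, and C7 is the methylene end with two hydrogens.

Now compare the two ends of the azide chain with the two ends of the carbon-carbon double bond. The product drawing says which meets which: N5, with its tert-butyl group, is joined to C9, with its amide group, and N8 is joined to C7. The two substituents therefore stand on neighbouring ring atoms. The product has a five-membered ring of N5, N6, N8, C7 and C9, and its drawing carries no formal charges. N5 ends up with three single bonds: to the tert-butyl group, to N6 and to C9. N8 is bonded to N6 by a double bond and to C7 by a single one. C7 is now a ring methylene between N8 and C9, and C9 is a stereocentre, drawn with one configuration. The tert-butyl and amide groups keep all their own bonds and stay as substituents on the ring.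

Between these two sides lies one saddle point, where the reacting atoms form a ring of five atoms and the amide carbonyl group is s-trans to the reacting carbon-carbon double bond. How high is it?

Energies are electronic, at B3LYP-D3(BJ)/def2-SVP; the barrier is counted from the complex of the two partners; each number in a solvent rests on single points at the gas-phase geometries and is set against the gas phase; 0.5 kcal/mol or less counts as about the same.

For this saddle point the calculation finds a barrier of 18.5 kcal/mol in the gas phase.

The conductor-like model lowers the barrier by 0.4 kcal/mol in acetonitrile and lowers it by 0.2 kcal/mol in toluene: both count as about the same as in the gas phase.

SMD lowers the barrier by 1.1 kcal/mol in acetonitrile and lowers it by 1.0 kcal/mol in toluene.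

For toluene SMD leaves the barrier 0.8 kcal/mol below the conductor-like model's, the larger of the two gaps between the models.

The charges are IAO charges.

The labelled atoms are the azide nitrogens N5, N6 and N8 and the alkene carbons C7 and C9: at them N5-C9 and N8-C7 form, N5-N6 drops to a single bond, C9-C7 drops to a single bond, and N6-N8 is drawn double on both sides.

At the transition state the labelled atoms bear 0.29 e less charge, signs aside, than at the reactant end of the path.

Take 100 steps computed alike whose labelled atoms bear over 0.10 e less charge, signs aside, at the transition state: acetonitrile in the conductor-like model lowers the barrier in 31 of them, leaves it about the same in 36 and raises it in 33; this step is among the 36 with about the same barrier; in SMD acetonitrile lowers this step's barrier.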